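Cyanomethyl member: `C/[CH:2]=[C:6](\CC#N)[O:1][B:3](C)C.[CH2:4]=[O:7]>>C[C@H:2]([C:6](CC#N)=[O:1])[CH2:4][O:7][B:3](C)C`. Methyl member: `C/[CH:2]=[C:6](\C)[O:1][B:3](C)C.[CH2:4]=[O:7]>>C[C@H:2]([C:6](C)=[O:1])[CH2:4][O:7][B:3](C)C`. The pair shown is made of two reactions of a single class: each time, from left to right as drawn, an aldol addition of a boron enolate to an aldehyde over a ring of six in which boron passes from the enolate's oxygen to the aldehyde's.

Same in both: the second molecule on the left is formaldehyde, with C4 double-bonded to O7. The other molecule on the left is the boron enolate, with C2 double-bonded to C6, O1 on C6, and B3 on O1 carrying two methyl groups. C2 bears a methyl group of its own. Each right-hand side is a single molecule, a ketone: C6 is the carbonyl carbon with O1 as its oxygen, C2 is bonded to C6 and to C4, and O7 on C4 now holds B3 with its two methyl groups. Bond changes, once for both members: C2-C4 and B3-O7 are new bonds, and O1-B3 is lost. C6-O1, single on the left, is double on the right; C2-C6 and O7-C4, double on the left, are single on the right. The one group that differs stands on C6 on both sides, directly on an atom whose bonds change. In the cyanomethyl member it is a methylene carbon on C6 with the cyano group attached to that methylene carbon. In the methyl member it is a methyl group.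

The structures of reactants and products were optimised once, in the gas phase, and both media use them; two reaction energies within 1.0 kcal/mol of each other are too close to call; otherwise the more negative one is named as the lower; the level B3LYP-D3(BJ)/def2-SVP and electronic energy are common to the four reaction energies; right-hand side less left-hand side, taken between the separate, relaxed molecules of the two sides: that is either member's reaction energy. For the reaction energy in the gas phase the calculation returns -35.3 kcal/mol for the cyanomethyl member and -35.9 kcal/mol for the methyl member; the two differ by 0.6 kcal/mol: too close to call. In a conductor-like polarizable continuum model of acetonitrile the reaction energy of the cyanomethyl member is -33.5 kcal/mol and that of the methyl member -35.4 kcal/mol; the difference comes to 1.9 kcal/mol, and the lower value belongs to the methyl member. On paper, the methyl member's reaction forwards and the cyanomethyl member's backwards add up to an exchange, whose energy is the methyl member's reaction energy less the cyanomethyl member's. The cyanomethyl member's reaction energy shifts by +1.8 kcal/mol between the gas phase and the conductor-like model of acetonitrile; the methyl member's shifts by +0.5 kcal/mol; the difference was -0.6 kcal/mol and becomes -1.9 kcal/mol: a change of 1.3 kcal/mol. The count for this class covers 43 pairs built from 38 reactions: a reaction energy shifts by 0.8 kcal/mol in the median, a difference by 0.5 kcal/mol (sizes only); eight in ten differences change by 1.0 kcal/mol at most; 29 pairs can be ranked in the gas phase, and in the conductor-like model of acetonitrile the ranking is unchanged in 27, reversed in none and lost, as too close, in 2; the pairs counted for the class include this pair. On a further pair from this class, carry the difference in the gas phase over unchanged; eight times out of ten the difference in the conductor-like model of acetonitrile lies within 1.0 kcal/mol of that; in 27 of the 29 ranked pairs the lower member stays the same; single reaction energies are shifted more, but less than twice as much: 0.8 kcal/mol against 0.5 kcal/mol in the median; agreement between the two settings is counted; the accuracy of the continuum model is a separate matter. Carried over unchanged, this pair's difference would be off by 1.3 kcal/mol, outside the 1.0 kcal/mol allowed; no ranking can be given in the gas phase; in the conductor-like model of acetonitrile the methyl member is the lower.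

How often such an estimate holds was counted on some computed cases of the class; for further cases it may hold less often.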